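`[CoH:6]<-1(<-[C-:2]#[O+])(<-[C-]#[O+])(<-[P:5](C)(C)C)<-[CH2:1]=[CH:3]1[C@@]1(S[C@H](C=C1)n1cc(C)c([nH]c1=O)=O)CO`

The organic partner is a vinyl group on the quaternary carbon of a dihydrothiophene ring, and its C1-C3 double bond is held side-on by Co6. That ring carbon also carries a hydroxymethyl group, and the other ring carbon bonded to sulfur carries a thymine through nitrogen. The ring keeps its own double bond, unchanged across the drawing. The whole step is this: `[CoH:6]<-1(<-[C-:2]#[O+])(<-[C-]#[O+])(<-[P:5](C)(C)C)<-[CH2:1]=[CH:3]1[C@@]1(S[C@H](C=C1)n1cc(C)c([nH]c1=O)=O)CO>>[Co:6](<-[C-:2]#[O+])(<-[P:5](C)(C)C)(<-[C-]#[O+])[CH2:1][CH2:3][C@@]1(CO)C=C[C@H](n2c(=O)[nH]c(=O)c(C)c2)S1`. The step is an insertion of an alkene into a cobalt-hydrogen bond that gives the linear alkyl. What sits on the metal? At the start Co6 carries trimethylphosphine and two carbon monoxide ligands, and H6 and the alkene complete the set around it. Which bonds change? C3-H6 forms while Co6-H6 and Co6-C3 turn into an agostic contact. At the end of the drawing C1 is an alkyl carbon bonded to Co6, and C3 carries the former H6 beside the ring. OrbMol v2 (a neural network potential) yielded both energies and geometries; OrbMol v2 approximates ωB97M-V/def2-TZVPD, and a small network taught at that level on like steps corrected energies and geometries alike. All three points were treated as singlets, and one arrangement of the ligands was computed. Only this step of the cycle was computed. No other reactive group of the molecule was tried.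

The forecaster had the drawing, the kind of step, the method and a note on the starting form, but no number. The forecaster read the metal as a saturated centre, with H6 on the axis opposite P5 and with both carbon monoxide ligands and the alkene around the equator. It reasoned that the C1-C3 axis probably lay in that equatorial plane, where electrons flowed well from the metal into the alkene, and that this placed the alkene roughly perpendicular to the alignment insertion needs. It judged that the turn about the metal-alkene axis gave up much of that electron flow and accounted for much of the barrier, while the hydrogen transfer itself stayed easy, as the donating phosphine opposite H6 pushed it strongly. It expected the quaternary ring substituent on C3 to add only modest crowding near the metal, as the transfer reached that carbon while C1 stayed on cobalt, and it reasoned that the electron-rich phosphine made the turn somewhat costlier. It weighed the product as an electron-deficient alkyl that recovered some stability through an agostic contact from the new C3-H6 bond or a nearby hydrogen, and through relief of crowding. It reasoned that a metal-hydrogen bond and the hold on the alkene were traded for a carbon-hydrogen and a metal-carbon bond, and it expected a slightly uphill step. It pictured the transition state as a tight, agostic-like geometry, with Co6-H6 only modestly stretched and C3-H6 still long.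

What does the calculated path look like from its first point? At the start the alkene lies across the line from Co6 to H6, so its turn is part of the climb. How much energy does the climb take? Barriers count from the starting minimum, in gas-phase electronic energy. The path crosses a saddle point 5.6 kcal/mol above the start. One initial conformer lies behind the barrier. The guess for the barrier, 11.0 kcal/mol, ended up 5.4 kcal/mol too high. How does the end sit against the start? The end lies 1.5 kcal/mol above the start, which leaves a return barrier of 4.1 kcal/mol. The forecast of 4.0 kcal/mol for the end minus the start turned out 2.5 kcal/mol too high. Electronic energies hold no zero-point energy, and a hydrogen moves in this step. What do the bonds around the moving hydrogen do? Co6-H6 passes from 1.46 Å in the reactant form to 1.49 Å at the transition state and to 1.63 Å in the product form, and C3-H6 is 1.62 Å at the transition state and 1.22 Å in the product form. Co6-C3 goes from 2.09 Å through 2.11 Å in the transition state to 2.14 Å, and C3-C1 moves from 1.39 Å in the reactant form to 1.41 Å in the transition structure and to 1.48 Å in the product form. What of the other atoms on the metal? At the saddle point Co6-C1 is 2.05 Å, in the product form 1.97 Å, and at the saddle point Co6-C2 reads 1.79 Å; it is 1.77 Å in the reactant form and 1.82 Å in the product form. Co6-P5 is 2.25 Å in the reactant form, 2.16 Å in the transition state and 2.13 Å in the product form, and at the start P5 stands opposite H6 on Co6, and at the end it still stands opposite H6. At the transition state the angle C1-Co6-H6 comes to 89°. How does the end hold together? It is not drawn, but at the end H6 and C3 are still held by Co6, an agostic contact. And the forecast lengths at the transition state? For C3-H6 at the saddle the guess, 1.62 Å, equals what was computed, and on Co6-H6 in the transition state the forecaster offered 1.55 Å, which is 0.06 Å too long. The calculation did not choose which carbon ends on cobalt; the drawing set it.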